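The reaction as drawn is `C/[CH:9]=[C:1](\N)[C:8](N)=[CH2:4]>>C[CH:9]1[CH2:4][C:8](N)=[C:1]1N`: amino groups sit on the neighbouring atoms C1 and C8, and a methyl group sits on C9, next to C1. The steps of one class all share one pattern of changing bonds between the same elements; in this step a carbon-carbon bond forms, a carbon-carbon single bond becomes a double bond and two carbon-carbon double bonds become single bonds; the members are steps that start from one molecule, taken from a public data set and computed anew. The class takes in which changing bonds share an atom and leaves out all else in a structure; in size the members go up to 10 non-hydrogen atoms. The reactant is one open-chain molecule of seven non-hydrogen atoms, five carbons and two nitrogens, and its reacting atoms make up a chain of four carbons running C4, C8, C1, C9. This chain is a diene: one double bond joins C8 to C4, another joins C1 to C9, and a single bond joins C1 to C8. The two ends differ. C4 is a methylene end with two hydrogens, whereas C9 carries one hydrogen besides its methyl group. The inner atoms C1 and C8 carry no hydrogen; each has an amino nitrogen and two carbon neighbours. In the step, the two chain ends join: C9-C4 forms. C1-C9 drops to a single bond, C8-C4 drops to a single bond, and C1-C8 rises to a double bond. The product is an isomer of the reactant, a cyclobutene: the new bond closes a four-membered carbon ring whose double bond carries the two amino groups, C9 is now a ring carbon with one hydrogen and the methyl group, and C4 is a ring methylene. Barriers from the minimum at the reactant end of the path, in electronic energy, in the gas phase, on geometries optimised at B3LYP-D3(BJ)/def2-SVP. From B3LYP-D3(BJ)/def2-SVP to ωB97M-V/def2-TZVP this step's barrier goes from 42.1 kcal/mol to 42.7 kcal/mol: by +0.6 kcal/mol. That move has a median of +1.2 kcal/mol in its class (388 steps computed alike) and runs from -0.1 kcal/mol to +2.5 kcal/mol in eight of ten: this step lies inside that span. A median move of +1.2 kcal/mol is less than the scatter around it: the allowance counts for more than the median; what carries over to a next step computed alike is the barrier at B3LYP-D3(BJ)/def2-SVP plus the class's median, with an allowance of 1.3 kcal/mol, as an estimate of the barrier at ωB97M-V/def2-TZVP: eight of ten or more of the counted steps lay inside. Left as it stands, this step's 42.1 kcal/mol at B3LYP-D3(BJ)/def2-SVP lies 0.6 kcal/mol from its barrier at ωB97M-V/def2-TZVP; once the median is added the distance is 0.6 kcal/mol (the sum: 43.3 kcal/mol): within the allowance. This step is one of the 388 steps counted.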